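Two bonds have to be made in `COC(=O)[C:4]#[N+:5][N-:7]C.CS[C:6]#[C:2]C>>COC(=O)[c:4]1[n:5][n:7](C)[c:6](SC)[c:2]1C`, C4-C2 and N7-C6, and the drawing has no bond to break. In `C[N-:7][N+:5]#[C:4]C(=O)OC` the chain runs from C4, which bears the ester group, through N5 to N7, which bears a methyl group; formal charges stand on N5 and N7. In `C[C:2]#[C:6]SC` the triple bond C2-C6 carries a methyl group on C2 and a methylthio group on C6. As drawn, from left to right, this step is a 1,3-dipolar cycloaddition of a nitrile imine to an alkyne. The product `COC(=O)[c:4]1[n:5][n:7](C)[c:6](SC)[c:2]1C` holds a five-membered ring of C4, N5, N7, C6 and C2, with the ester group on C4 and the methylthio group on C6.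

At the saddle point the reacting atoms form a ring of five atoms. This saddle point and the minima on both sides were optimised at B3LYP-D3(BJ)/def2-SVP, and every other level here is a single point on those geometries. How high is the barrier, and how far does that number differ from one level to another? What does each single-point level do to it? The setting, unless another is named: electronic energy, B3LYP-D3(BJ)/def2-SVP, the gas phase, with a barrier measured from the separated molecules.

Two of the single-point levels share one basis set. In the calculation, from B3LYP-D3(BJ)/def2-SVP to B3LYP/6-31G(d)//B3LYP-D3(BJ)/def2-SVP the barrier, counted from the separated molecules, rises by 6.9 kcal/mol; both barriers are in electronic energy in the gas phase. For the second level of that pair, from B3LYP-D3(BJ)/def2-SVP to M06-2X/6-31G(d)//B3LYP-D3(BJ)/def2-SVP the barrier, counted from the separated molecules, rises by 2.5 kcal/mol; both barriers are in electronic energy in the gas phase. The remaining two levels share a different basis set. Taking the first of these, from B3LYP-D3(BJ)/def2-SVP to PBE0-D3(BJ)/def2-TZVP//B3LYP-D3(BJ)/def2-SVP the barrier, counted from the separated molecules, rises by 2.7 kcal/mol; both barriers are in electronic energy in the gas phase. For the second, from B3LYP-D3(BJ)/def2-SVP to ωB97X-D/def2-TZVP//B3LYP-D3(BJ)/def2-SVP the barrier, counted from the separated molecules, rises by 7.1 kcal/mol; both barriers are in electronic energy in the gas phase.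

The barriers themselves come next, in the same order of levels, with the geometry's own level at the head. The barrier in electronic energy above the separated molecules in the gas phase, always with the saddle point and the minima on both sides as optimised at B3LYP-D3(BJ)/def2-SVP, comes to 4.0 kcal/mol at B3LYP-D3(BJ)/def2-SVP, 10.9 kcal/mol at B3LYP/6-31G(d), 6.5 kcal/mol at M06-2X/6-31G(d), 6.7 kcal/mol at PBE0-D3(BJ)/def2-TZVP and 11.1 kcal/mol at ωB97X-D/def2-TZVP.

Now the energy between the two sides of the drawn reaction. The geometry's own level gives a -113.2 kcal/mol reaction energy in electronic energy between the separate, relaxed molecules of the two sides at B3LYP-D3(BJ)/def2-SVP in the gas phase. The two levels that share the first basis set give a -103.5 kcal/mol reaction energy in electronic energy between the separate, relaxed molecules of the two sides at B3LYP/6-31G(d)//B3LYP-D3(BJ)/def2-SVP in the gas phase and a -119.4 kcal/mol reaction energy in electronic energy between the separate, relaxed molecules of the two sides at M06-2X/6-31G(d)//B3LYP-D3(BJ)/def2-SVP in the gas phase. The other two levels give a -115.0 kcal/mol reaction energy in electronic energy between the separate, relaxed molecules of the two sides at PBE0-D3(BJ)/def2-TZVP//B3LYP-D3(BJ)/def2-SVP in the gas phase and a -111.9 kcal/mol reaction energy in electronic energy between the separate, relaxed molecules of the two sides at ωB97X-D/def2-TZVP//B3LYP-D3(BJ)/def2-SVP in the gas phase.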